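`C[C@H](OC(C)(C)C)[CH:1]=[O+:7][BH3-:8]`

C1 bears one hydrogen and a neighbouring stereocentre, a carbon that carries a methyl group, a hydrogen and a tert-butoxy group. B8 bears two hydrogens besides H8. The reaction as drawn is `C[C@H](OC(C)(C)C)[CH:1]=[O+:7][BH3-:8]>>C[C@H](OC(C)(C)C)[CH2:1][O:7][BH2:8]`. As drawn, from left to right, this step is a hydride shift from boron to carbon in the Lewis adduct of a borane and a carbonyl compound.

What are the two molecules? On the left stands an aldehyde whose oxygen, O7, is bonded to the boron atom B8 of a borane. O7 carries a formal positive charge and B8 a formal negative one. On the right stands an alkoxyborane, with no formal charge on any atom. Its C1 is a methylene carbon bearing the former H8 and the hydrogen it had on the left, and it is joined through O7 to B8, which bears two hydrogens.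

Which bonds are new and which are gone? H8-C1 is the new bond on the product side. B8-H8 is gone. C1-O7, drawn double on the left, drops to a single bond.

How many neighbours do the two end atoms have? On the left, C1 has three neighbours and B8 has four. On the right, C1 has four neighbours and B8 has three.

Electronic energies in the gas phase are used throughout; each reaction energy is taken between the reactant and the product, each at its lowest located minimum; only the level of the energy changes: the geometries are those of B3LYP-D3(BJ)/def2-SVP. The reaction energy of this step is -39.7 kcal/mol at B3LYP-D3(BJ)/def2-SVP, -37.9 kcal/mol at B3LYP-D3(BJ)/def2-TZVP; the shift is +1.8 kcal/mol. Among the 253 steps counted for this class, the shift has a median of +1.1 kcal/mol, eight of ten from +0.3 kcal/mol to +1.5 kcal/mol; among those counted, this step lies over that span. As to a further step of the class, add 1.1 kcal/mol to its reaction energy at B3LYP-D3(BJ)/def2-SVP to estimate the one at B3LYP-D3(BJ)/def2-TZVP; the margin is 0.8 kcal/mol, that span's farthest reach from its median; what the margin covers is the shift's spread among the counted steps, not the error of either level. On this step: -39.7 kcal/mol plus 1.1 kcal/mol gives -38.6 kcal/mol; at B3LYP-D3(BJ)/def2-TZVP the calculation gives -37.9 kcal/mol; the difference, 0.7 kcal/mol, is inside the margin; since the margin is the span's longer side, a step beyond the end nearer the median can still lie inside it.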